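The bonds to make and break can all be read off the drawing: `[CH2:6]=[CH:2][CH:5]=[CH2:9].CC[C:8](C)=[S:4]>>CC[C@:8]1(C)[CH2:6][CH:2]=[CH:5][CH2:9][S:4]1`. The step drawn here, read from left to right, is a hetero-Diels-Alder reaction of a diene with a thiocarbonyl compound. Two bonds are new on the product side: C6-C8 and C9-S4. No pair of atoms comes apart completely. C6-C2 drops to a single bond, C5-C9 drops to a single bond, and C8-S4 drops to a single bond, while C2-C5 rises to a double bond. The left side has two molecules. One is butadiene, with methylene ends C6 and C9 and inner carbons C2 and C5. The other is a thioketone: S4 is double-bonded to C8, which carries a methyl group and an ethyl group. The right side has one molecule, a six-membered ring made of S4 and five carbons, with C2-C5 as its only carbon-carbon double bond. In the product, C8 is a stereocentre, drawn as one of its two mirror forms. Each reaction energy is the difference between the separate, relaxed molecules of the two sides: what the product side has, less what the reactant side has; the class is one in which two molecules become one; a single level serves throughout, B3LYP-D3(BJ)/def2-SVP in the gas phase, for geometries and harmonic frequencies too; each species counts as an ideal gas at 1 atm, 298.15 K; what is called the entropy term is minus the temperature times the change of entropy: plus where entropy is lost, minus where it is gained. This step's reaction energy is -37.5 kcal/mol in electronic energy and -18.9 kcal/mol in free energy: a correction of +18.6 kcal/mol. The entropy term alone comes to +15.5 kcal/mol: the product is one molecule where two moved and turned freely, and that motion is now vibration; the rest of the correction, +3.1 kcal/mol, is zero-point energy and thermal enthalpy. Taking every class together, over 30,148 computed steps in which two molecules become one, none larger than 28 non-hydrogen atoms, the corrections have their median at +18.1 kcal/mol; +16.0 kcal/mol to +19.8 kcal/mol holds four in five; for a similar step of a class not counted here the rule by the count of molecules says: add 18.1 kcal/mol to its electronic reaction energy; margin 2.1 kcal/mol. The margin is too narrow for some kinds of joining, though, whose correction is only about 15 kcal/mol. For the 160 steps counted in this class alone the correction has a median of +17.9 kcal/mol and spans +16.9 kcal/mol to +18.9 kcal/mol in four cases of five; the step told here stands inside that range. With the class known, add 17.9 kcal/mol to a further step's electronic reaction energy to get the one in free energy, with a margin of 1.0 kcal/mol, and at least four in five of the counted corrections lie that near the median; the two margins come from how far the corrections scatter; the error of the level itself is in neither. For this step the count of molecules alone leads to -19.4 kcal/mol, the calculation to -18.9 kcal/mol: a gap of 0.5 kcal/mol, inside the count's margin of 2.1 kcal/mol. The class's rule on this step: -37.5 kcal/mol plus 17.9 kcal/mol gives -19.6 kcal/mol, which lies 0.7 kcal/mol from the computed -18.9 kcal/mol, inside the class's margin of 1.0 kcal/mol; here the rule by the count of molecules comes nearer.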